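On first seeing `C/[CH:9]=[CH:1]/[CH2:7][O:4]/[CH:3]=[CH:6]/C1OCCO1` and `C[C@H:9]([CH:1]=[CH2:7])[C@@H:6](C1OCCO1)[CH:3]=[O:4]`, the forecaster thought of a single rearrangement around a cycle of reacting atoms. That much can be read off the drawings. O4-C7 breaks and C6-C9 forms. C3-O4 rises to a double bond, as does C7-C1, while C6-C3 drops to a single bond and C1-C9 drops to a single bond as well. C9 bears a methyl group, and C6 bears the dioxolane ring, a ring of five atoms. The reacting atoms C9, C1, C7, O4, C3 and C6 make a ring of six at the transition state, and its shape is a boat.

What did the forecaster make of that boat? It reasoned that a boat would cost extra energy compared with a chair. It also argued that joining two substituted carbons would add to the barrier and would keep the new carbon-carbon bond long. The forecaster thought the carbon-oxygen bond was polar and should break easily, so that its stretch at the top would be limited. The forecaster judged that the pull toward the aldehyde should keep the transition state from coming late, and it concluded that the bond changes would stand about midway.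

What must be known before any of this can be weighed? The geometry of the saddle point comes first. For the new bond, the optimised structure has C6-C9 at 2.45 Å at the transition state, against C6-C9 at 1.55 Å at the product end of the path. The blind forecast of 2.40 Å for C6-C9 at the transition state was 0.05 Å too short, which counts as a hit. And the bond that is given up? It starts as O4-C7 at 1.43 Å at the reactant end of the path, and at the top of the path the calculation finds O4-C7 at 2.07 Å at the transition state. On this second distance, the forecast of 1.95 Å for O4-C7 was 0.12 Å too short, which counts as a hit.

Lengths alone do not say how far each bond has come, and a measure has to be agreed: the bond orders are of Wiberg's kind, in the IAO basis and the charges are IAO charges, at B3LYP-D3(BJ)/def2-SVP. By that measure, C6-C9 stands at 29% of its change in bond order at the transition state, and O4-C7 stands at 67% of its change in bond order. As for the sequence, along the path C6-C9 lags behind O4-C7. Where does the saddle point then stand on the whole? The answer lies in the average: the two forming and breaking bonds have made 48% of their change in bond order on average at the transition state. The blind forecast that the transition state would be central holds: the transition state is central.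

How high is the climb, and counted from where? The convention comes before the number: energies are given in free energy (harmonic, 1 atm) at ωB97M-V/def2-TZVP//B3LYP-D3(BJ)/def2-SVP in the gas phase, unless something else is named, and a barrier is counted from the minimum at the reactant end of the path. The product side is reached with a reaction energy in free energy (harmonic, 1 atm) between the minima at the two ends of the path at ωB97M-V/def2-TZVP//B3LYP-D3(BJ)/def2-SVP in the gas phase that comes to -13.8 kcal/mol. For the boat path, the computed profile shows a barrier in free energy (harmonic, 1 atm) above the minimum at the reactant end of the path at ωB97M-V/def2-TZVP//B3LYP-D3(BJ)/def2-SVP in the gas phase that comes to 36.4 kcal/mol. Regarding that height, the blind forecast of 33.0 kcal/mol for the barrier in free energy (harmonic, 1 atm) above the minimum at the reactant end of the path at ωB97M-V/def2-TZVP//B3LYP-D3(BJ)/def2-SVP in the gas phase was 3.4 kcal/mol too low.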